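`N#Cc1ccc([C:3](=[CH2:2])[N-:9][N+:7]#[C:5]c2ccccc2)cc1>>N#Cc1ccc([C:3]2=[N:9][N:7]=[C:5](c3ccccc3)[CH2:2]2)cc1`

`Clc1ccc([C:3](=[CH2:2])[N-:9][N+:7]#[C:5]c2ccccc2)cc1>>Clc1ccc([C:3]2=[N:9][N:7]=[C:5](c3ccccc3)[CH2:2]2)cc1`

The pair shown is made of two reactions of a single class: from left to right as drawn, a 1,5-electrocyclisation of an N-vinyl nitrile imine each time.

Both reactions share the same chain of reacting atoms, C2, C3, N9, N7 and C5, with a phenyl ring on C5. On the left-hand side of each stands a single open-chain molecule. Its terminal methylene carbon C2 is double-bonded to C3, and C3 is bonded to N9. N9 bears a formal negative charge and is bonded to N7, which bears a formal positive charge and is triple-bonded to C5. On the right-hand side of each stands a single neutral molecule with a five-membered ring made up of C3, N9, N7, C5 and C2, and both formal charges are gone. The right-hand side has one bond that the left-hand side lacks: C5-C2, a new single bond that closes the ring. No pair of bonded atoms comes apart. The drawn multiplicity changes at other bonds: C3-C2 drops to a single bond, N9-C3 rises to a double bond, and C5-N7 drops from a triple to a double bond. The one group that is changed is the aryl group on C3: the 4-cyanophenyl member carries a 4-cyanophenyl group there, the 4-chlorophenyl member a 4-chlorophenyl group. On both sides of each reaction this ring sits directly on C3, an atom whose bonds change. The cyano group or the chlorine atom stands further off, at the ring position opposite the carbon bonded to C3.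

Reactants and products keep the structures optimised at B3LYP-D3(BJ)/def2-SVP, where their harmonic frequencies are computed as well; lower means further towards the negative; at 1.0 kcal/mol or less apart, two reaction energies are too close to call; either member's reaction energy is a difference between the reactant and the product, each at its lowest located minimum: right-hand side less left-hand side; neither the level nor the medium changes: each number is a reaction energy at B3LYP-D3(BJ)/def2-SVP in the gas phase; zero-point correction means adding, for each molecule, the energy that its harmonic vibrations keep at absolute zero.

Taken in electronic energy, the reaction energy is -41.1 kcal/mol in the 4-cyanophenyl member's case and -42.2 kcal/mol in the 4-chlorophenyl member's: a difference of 1.1 kcal/mol, and the 4-chlorophenyl member lies lower.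

In the zero-point-corrected energy, -39.5 kcal/mol is computed as the reaction energy of the 4-cyanophenyl member, -40.5 kcal/mol as that of the 4-chlorophenyl member; the two differ by 1.0 kcal/mol: too close to call.

The difference, the 4-chlorophenyl member's reaction energy less the 4-cyanophenyl member's, is what a formal exchange would cost or give: the 4-chlorophenyl member's reaction forwards together with the 4-cyanophenyl member's backwards.

From electronic energy to the zero-point-corrected energy, +1.6 kcal/mol is the shift of the 4-cyanophenyl member's reaction energy and +1.7 kcal/mol that of the 4-chlorophenyl member's; the difference was -1.1 kcal/mol and becomes -1.0 kcal/mol: a change of 0.1 kcal/mol.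

In this class, where 86 pairs of 59 reactions are counted, a pair's difference changes by a median of 0.1 kcal/mol, against 1.6 kcal/mol for a reaction energy alone, both as sizes; in eight pairs out of ten the change is 0.2 kcal/mol or less; 54 pairs can be ranked in electronic energy, and in the zero-point-corrected energy the ranking is unchanged in 52, reversed in none and lost, as too close, in 2; this pair is part of that count.

For one more pair from the class, take the difference in the zero-point-corrected energy to be its value in electronic energy: within 0.2 kcal/mol of that value eight times out of ten; in 52 of the 54 ranked pairs the lower member stays the same; one reaction energy alone shifts by 1.6 kcal/mol in the median, at least double the 0.1 kcal/mol of a difference; what is measured is the change of the kind of energy, not the error of the harmonic treatment.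

This pair: a change of 0.1 kcal/mol in the difference, within the 0.2 kcal/mol that covers eight pairs in ten; in electronic energy the lower reaction energy belongs to the 4-chlorophenyl member; in the zero-point-corrected energy the call is too close.

How often such an estimate holds was counted on some computed cases of the class; for further cases it may hold less often.

B3LYP-D3(BJ)/def2-SVP puts the electronic reaction energies too high: on the same geometries ωB97M-V/def2-TZVP gives -51.3 kcal/mol for the 4-cyanophenyl member and -52.5 kcal/mol for the 4-chlorophenyl member.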